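`[BH3-:3][NH3+:6].C[C@H](c1ccc(Br)cc1)[CH:8]=[O:5]>>[BH2:3][NH2:6].C[C@H](c1ccc(Br)cc1)[CH2:8][OH:5]`

`[BH3-:3][NH3+:6].CC(C)O[C@H](C)[CH:8]=[O:5]>>[BH2:3][NH2:6].CC(C)O[C@H](C)[CH2:8][OH:5]`

One class holds both reactions shown: taken from left to right as drawn, either one is a transfer of two hydrogens from an amine borane to a carbonyl group.

In both the 4-bromophenyl member and the isopropoxy member, the left-hand side holds the same amine borane, with H3 among the hydrogens on B3 and H6 among those on N6, beside an aldehyde whose carbonyl group joins C8 and O5. The right-hand side of each holds aminoborane, with two hydrogens on B3 and two on N6, beside a primary alcohol. That right-hand side has two bonds absent from the left-hand side, H3-C8 and H6-O5, and it lacks two bonds that the left-hand side has, B3-H3 and H6-N6. C8-O5 drops to a single bond. The one group changed from member to member is the substituent on the carbon bonded to C8: a phenyl ring with bromine para to its point of attachment in the 4-bromophenyl member, an isopropoxy group bound through its oxygen in the isopropoxy member. On the left-hand side, one carbon lies between this group and the carbonyl carbon C8. On the right-hand side, that same carbon lies between the group and C8, now the alcohol carbon bearing the former H3 and O5.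

Which member has the lower, that is the more negative, reaction energy is said only for differences above 1.0 kcal/mol; the structures of reactants and products were optimised once, at B3LYP-D3(BJ)/def2-SVP, and both levels use them; both reaction energies are defined alike: the difference between the separate, relaxed molecules of the two sides, with the left-hand side subtracted; the four reaction energies are electronic energies, computed for the gas phase.

For the reaction energy at B3LYP-D3(BJ)/def2-SVP the calculation returns -22.6 kcal/mol for the 4-bromophenyl member and -26.2 kcal/mol for the isopropoxy member: a difference of 3.6 kcal/mol, and the isopropoxy member lies lower.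

Taken at B3LYP-D3(BJ)/def2-TZVP, the reaction energy is -23.2 kcal/mol in the 4-bromophenyl member's case and -25.8 kcal/mol in the isopropoxy member's: a difference of 2.6 kcal/mol, and the isopropoxy member lies lower.

Run the isopropoxy member's reaction forwards and the 4-bromophenyl member's backwards, on paper: the energy of that exchange is the isopropoxy member's reaction energy less the 4-bromophenyl member's.

Between B3LYP-D3(BJ)/def2-SVP and B3LYP-D3(BJ)/def2-TZVP the shifts in reaction energy are -0.6 kcal/mol for the 4-bromophenyl member, +0.4 kcal/mol for the isopropoxy member; that takes the difference from -3.6 kcal/mol to -2.6 kcal/mol: a change of 1.0 kcal/mol.

For 271 pairs from 249 reactions of the class, signs aside, the median is 0.5 kcal/mol for a reaction energy's shift and 0.4 kcal/mol for a difference's change, and 1.0 kcal/mol bounds the change in eight pairs out of ten; ranking is possible at B3LYP-D3(BJ)/def2-SVP for 198 pairs: at B3LYP-D3(BJ)/def2-TZVP the ranking comes out the same in 187, opposite in none, too close to call in 11; this pair was itself counted.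

Given a further pair from this class, no correction is applied: the difference at B3LYP-D3(BJ)/def2-SVP is taken over at B3LYP-D3(BJ)/def2-TZVP, and eight times out of ten that misses by 1.0 kcal/mol or less; in 187 of the 198 ranked pairs the lower member stays the same; for a single reaction energy the median shift is 0.5 kcal/mol, above the difference's 0.4 kcal/mol yet under two times that; whether either level is right in itself, these counts do not say.

The rule, applied to this pair, misses by 1.0 kcal/mol, within the 1.0 kcal/mol allowed; and the isopropoxy member keeps the lower reaction energy from B3LYP-D3(BJ)/def2-SVP to B3LYP-D3(BJ)/def2-TZVP.

How often such an estimate holds was counted on some computed cases of the class; for further cases it may hold less often.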